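Exam question: how far along its path does the saddle point of the step `CC[C:3](C(=[OH+])[C:7](C)=[CH2:1])=[CH2:2]>>CC[C:3]1=C(O)[C+:7](C)[CH2:1][CH2:2]1` lie, how does that go with the reaction energy, and does this step go with its class?

One bond has to be made, C1-C2, and none has to be broken outright. C1-C7 drops to a single bond, and C3-C2 drops to a single bond. As drawn, from left to right, this step is a Nazarov cyclisation.

The reactant is an open-chain cation, a protonated ketone. Its central carbon, which has no label, carries a doubly bonded oxygen, and that oxygen has one hydrogen and the formal positive charge. Two arms stand on this central carbon. In one arm the central carbon is joined to C7, which carries a methyl group and is double-bonded to the methylene end C1. In the other arm the central carbon is joined to C3, which carries an ethyl group and is double-bonded to the methylene end C2. C1-C7 and C3-C2 are thus the two carbon-carbon double bonds of the reactant. Both arms have two carbons in their chain, counted from the central carbon, and they differ in the group on the inner carbon: methyl on C7, ethyl on C3. The two atoms that have to meet, C1 and C2, each bear two hydrogens and no other group. The methyl group sits next to C1, on C7, and the ethyl group sits next to C2, on C3.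

The drawn reactant has no ring. The drawn product has a five-membered ring. Its ring atoms run C1, C2, C3, the carbon bearing the hydroxyl group, C7, and back to C1. In the product C1 and C2 are both methylene carbons, joined to one another by the new bond. C3 keeps its ethyl group and stands in a ring double bond to the hydroxyl-bearing carbon. C7 keeps its methyl group and has the formal positive charge. The oxygen is now the neutral oxygen of the hydroxyl group. Reactant and product are both cations.

Counted from the minimum at the reactant end of the path, the energies are electronic, at B3LYP-D3(BJ)/def2-SVP in the gas phase; how far a bond has come is measured by the share made of its change in Wiberg bond order from end to end of the path. The barrier comes to 11.6 kcal/mol, the reaction energy to -21.1 kcal/mol. At the saddle point C1-C2 measures 2.23 Å (bond order 0.38). The 134 steps of its class, computed alike, have a median of 40% for how far the forming bond has come at the saddle point, and eight of ten lie between 33% and 50%; here it is 35%: this step lies inside that span. Up to a reaction energy of -5.8 kcal/mol, their median, these steps make up the half with the lower reaction energies, with saddle points at a median of 36%; the other half at 46%: in this class the bonds have come less far at the saddle points of the steps with the lower reaction energies; this step is of the half with the lower reaction energies. Taken class by class, 154 classes computed alike: the classes' saddle points lie at a median of 26% in the third with the most downhill median reaction energies (-108.0 kcal/mol to -35.0 kcal/mol), 39% in the middle third, 51% in the third at the uphill end (-10.0 kcal/mol to +38.3 kcal/mol); this step's class, at -5.8 kcal/mol, belongs to the last third; for related steps textbooks know this direction, the more downhill the earlier the saddle point, as the Hammond postulate. A next step of this step's class has 10 points to allow for around the class's median: eight of ten or more of its steps keep within that; less far the lower that next step's reaction energy.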